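What sits around the reacting atoms in `C/[N:7]=[C:5](C)/[CH:6]=[C:4](/c1ccc([N+](=O)[O-])cc1)[CH3:1]>>C[NH:7]/[C:5](C)=[CH:6]\[C:4](c1ccc([N+](=O)[O-])cc1)=[CH2:1]`? C1 is the carbon of a methyl group on C4, and C4 also bears the nitrophenyl ring. C6 carries one hydrogen and links C4 to C5. C5 bears a methyl group of its own and is doubly bound to N7, and N7 bears a methyl group as well.

As drawn, from left to right, this step is a [1,5] sigmatropic shift of hydrogen from a methyl group, cis to the imine carbon and facing the lone pair of nitrogen, to the nitrogen of a 1-azadiene, giving a dienamine.

What has to change? H1-N7 forms and H1-C1 breaks. C1-C4 rises to a double bond, and C6-C5 rises to a double bond. C4-C6 drops to a single bond, and C5-N7 drops to a single bond.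

None of this drawing puts a price on the step. How high is the saddle point, how do the two ends compare in energy, and does any answer hold from one level to another? A sceptic wants to know first where the structures came from. The saddle point and the minima on both sides were optimised at B3LYP-D3(BJ)/def2-SVP in the gas phase, and every other level is a single point on those structures. Unless something else is named, an energy here is an electronic energy at B3LYP-D3(BJ)/def2-SVP in the gas phase and a barrier is counted from the reactant at its lowest located minimum.

Start where the structures were found. The calculation gives a barrier of 21.7 kcal/mol above the reactant at its lowest located minimum, in electronic energy at B3LYP-D3(BJ)/def2-SVP in the gas phase. For the two ends it finds a reaction energy that comes to 0.0 kcal/mol between the reactant and the product, each at its lowest located minimum, in electronic energy at B3LYP-D3(BJ)/def2-SVP in the gas phase.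

Which figures appear when the basis set stays and only the functional is exchanged? The exchange brings a barrier of 19.7 kcal/mol above the reactant at its lowest located minimum, in electronic energy at PBE0-D3(BJ)/def2-SVP//B3LYP-D3(BJ)/def2-SVP in the gas phase. Beside it stands a reaction energy that comes to -0.6 kcal/mol between the reactant and the product, each at its lowest located minimum, in electronic energy at PBE0-D3(BJ)/def2-SVP//B3LYP-D3(BJ)/def2-SVP in the gas phase; going from B3LYP-D3(BJ)/def2-SVP to PBE0-D3(BJ)/def2-SVP//B3LYP-D3(BJ)/def2-SVP, in electronic energy in the gas phase, lowers the barrier, counted from the reactant at its lowest located minimum, by 2.0 kcal/mol.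

And if the functional of the optimisation stays and the basis set is exchanged? Now there is a barrier of 25.3 kcal/mol above the reactant at its lowest located minimum, in electronic energy at B3LYP-D3(BJ)/6-31G(d)//B3LYP-D3(BJ)/def2-SVP in the gas phase. With it comes a reaction energy that comes to 3.7 kcal/mol between the reactant and the product, each at its lowest located minimum, in electronic energy at B3LYP-D3(BJ)/6-31G(d)//B3LYP-D3(BJ)/def2-SVP in the gas phase; going from B3LYP-D3(BJ)/def2-SVP to B3LYP-D3(BJ)/6-31G(d)//B3LYP-D3(BJ)/def2-SVP, in electronic energy in the gas phase, raises the barrier, counted from the reactant at its lowest located minimum, by 3.6 kcal/mol.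

What belongs to B3LYP/6-31G(d)? Here the calculation arrives at a barrier of 25.6 kcal/mol above the reactant at its lowest located minimum, in electronic energy at B3LYP/6-31G(d)//B3LYP-D3(BJ)/def2-SVP in the gas phase. Its partner is a reaction energy that comes to 4.1 kcal/mol between the reactant and the product, each at its lowest located minimum, in electronic energy at B3LYP/6-31G(d)//B3LYP-D3(BJ)/def2-SVP in the gas phase; going from B3LYP-D3(BJ)/def2-SVP to B3LYP/6-31G(d)//B3LYP-D3(BJ)/def2-SVP, in electronic energy in the gas phase, raises the barrier, counted from the reactant at its lowest located minimum, by 3.9 kcal/mol.

Two levels remain, each with a functional and a basis set of its own. What does M06-2X/6-311+G(d,p) give? On those geometries it yields a barrier of 25.3 kcal/mol above the reactant at its lowest located minimum, in electronic energy at M06-2X/6-311+G(d,p)//B3LYP-D3(BJ)/def2-SVP in the gas phase. Next to it stands a reaction energy that comes to -0.1 kcal/mol between the reactant and the product, each at its lowest located minimum, in electronic energy at M06-2X/6-311+G(d,p)//B3LYP-D3(BJ)/def2-SVP in the gas phase; going from B3LYP-D3(BJ)/def2-SVP to M06-2X/6-311+G(d,p)//B3LYP-D3(BJ)/def2-SVP, in electronic energy in the gas phase, raises the barrier, counted from the reactant at its lowest located minimum, by 3.6 kcal/mol.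

And ωB97X-D/6-311+G(d,p)? On the same geometries the answer is a barrier of 25.0 kcal/mol above the reactant at its lowest located minimum, in electronic energy at ωB97X-D/6-311+G(d,p)//B3LYP-D3(BJ)/def2-SVP in the gas phase. With it goes a reaction energy that comes to 0.3 kcal/mol between the reactant and the product, each at its lowest located minimum, in electronic energy at ωB97X-D/6-311+G(d,p)//B3LYP-D3(BJ)/def2-SVP in the gas phase; going from B3LYP-D3(BJ)/def2-SVP to ωB97X-D/6-311+G(d,p)//B3LYP-D3(BJ)/def2-SVP, in electronic energy in the gas phase, raises the barrier, counted from the reactant at its lowest located minimum, by 3.3 kcal/mol.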